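How far along its path does the saddle point of this step lie, and does the step go with the others of its class?

Good question, and the place to begin is what the drawing itself carries at the reacting atoms: `CCOC(=O)[C:8](=[O:10])[CH:1]=[C:5]=[O:6].FC(F)(F)[CH:2]=[O:4]>>CCOC(=O)[C:8]1=[CH:1][C:5](=[O:6])[O:4][C@H:2](C(F)(F)F)[O:10]1`. The step drawn here, read from left to right, is a [4+2] cycloaddition of an alpha-oxoketene with a carbonyl compound to a 1,3-dioxin-4-one.

Let us walk along the atoms of the alpha-oxoketene, `CCOC(=O)[C:8](=[O:10])[CH:1]=[C:5]=[O:6]`. At one end stands O10, the oxygen of a ketone carbonyl whose carbon is C8. C8 bears the ethyl ester group directly, so an ester carbonyl sits right next to that ketone carbonyl. C8 is also joined to C1, and C1 carries one hydrogen and no other substituent. From C1 a double bond runs to C5, and C5 has a double bond to O6. That is the ketene unit, and C5 bears no substituent at all.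

Now the partner, `FC(F)(F)[CH:2]=[O:4]`, which is trifluoroacetaldehyde. Its reacting pair is the carbonyl group, C2 and O4. C2 bears one hydrogen and the trifluoromethyl group, and O4 bears nothing further.

Four atoms of the alpha-oxoketene take part, O10, C8, C1 and C5, and two of the aldehyde, C2 and O4. The ends of the four-atom chain meet the ends of the carbonyl group. O10-C2 forms as a new bond, and C5-O4 forms as a new bond. Those are the two bonds that form, and no bond breaks outright. Inside the chain, O10-C8 drops to a single bond, C8-C1 rises to a double bond, and C1-C5 drops to a single bond. In the aldehyde, C2-O4 drops to a single bond. C5-O6 is drawn double on both sides, so the drawing shows no change there.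

The product is `CCOC(=O)[C:8]1=[CH:1][C:5](=[O:6])[O:4][C@H:2](C(F)(F)F)[O:10]1`, and it has a ring of six atoms. Read round it: C8 still bears the ester group and is doubly bonded to C1, C1 still bears its hydrogen, C5 keeps O6 as a carbonyl oxygen, and C2, with its hydrogen and its trifluoromethyl group, now stands between the ring oxygens O4 and O10.

Counted from the complex of the two partners, the energies are electronic, at B3LYP-D3(BJ)/def2-SVP in the gas phase; how far a bond has come is measured by the share made of its change in Wiberg bond order from end to end of the path. 3.9 kcal/mol is the barrier, -25.2 kcal/mol the reaction energy. The saddle point in numbers: O10-C2 1.97 Å (bond order 0.30) and C5-O4 2.07 Å (bond order 0.21). At the saddle point the two forming bonds have come 25% of their way on the mean; its class, 136 steps computed alike, has a median of 24%, with eight of ten from 19% to 32%: this step lies inside that span. These steps split at their median reaction energy, -22.6 kcal/mol: the more downhill half has its saddle points at a median of 22%, the other half at 27%: in this class the bonds have come less far at the saddle points of the more downhill steps; this step is of the more downhill half. Three classes, computed alike and ordered by their median reaction energies, each with that median and, behind it, the median of how far the bonds have come at its saddle points: 214 steps of the kind a retro-Diels-Alder loss of dinitrogen from the bicyclic adduct of an azine and an alkene: -35.3 kcal/mol, 39%; this step's own class, 136 steps: -22.6 kcal/mol, 24%; 65 steps of the kind a sulfoxide syn elimination: +1.2 kcal/mol, 50%. Eight of ten or more of the steps of this step's class keep within 8 points of its median; allow for as much on a next step of the class; less far the more downhill that next step is. At the more reliable ωB97M-V/def2-TZVP the median reaction energy for the sulfoxide syn elimination would be about +10 kcal/mol in place of +1.2 kcal/mol.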